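Study notes, groups first, read off the drawing `C[c:9]1[n:3][n:7](-c2cccc(OC(F)(F)F)c2)[c:8](=O)[o:2]1>>C[C:9]#[N+:3][N-:7]c1cccc(OC(F)(F)F)c1.O=[C:8]=[O:2]`: C9 carries a methyl group, N7 carries an aryl ring, and C8 carries an exocyclic carbonyl oxygen. As drawn, from left to right, this step is a loss of carbon dioxide from a 1,3,4-oxadiazol-2(3H)-one to a nitrile imine.

The left side is one molecule, a five-membered ring built from one oxygen, two nitrogens and two carbons. Its aryl ring is a phenyl ring with a trifluoromethoxy group meta to the bond to nitrogen. That ring and its substituent stand well outside the bonds in question, so the attention goes to the heterocycle.

The right side holds two molecules. One is `C[C:9]#[N+:3][N-:7]c1cccc(OC(F)(F)F)c1`, an open chain with a formal plus charge on N3 and a formal minus charge on N7. The other is `O=[C:8]=[O:2]`, a small linear molecule of one carbon and two oxygens: C8, O2 and the carbonyl oxygen.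

Two ring bonds break, C9-O2 and N7-C8. Neither product holds a bond between atoms that were unbonded on the left, and the list of new bonds is empty as drawn. C8-O2 rises to a double bond. C9-N3, a double bond in the ring as drawn, is a triple bond in the chain. The two cuts divide the ring into a two-atom part, C8 and O2, and a three-atom part, C9, N3 and N7.

The class is one in which one molecule becomes two; energies, geometries and harmonic frequencies alike come from B3LYP-D3(BJ)/def2-SVP, gas phase; both reaction energies are taken between the separate, relaxed molecules of the two sides, the reactant side's energy being taken off the product side's; 298.15 K, every species an ideal gas at 1 atm. For this step the calculation gives a reaction energy of 43.8 kcal/mol in electronic energy and of 26.7 kcal/mol in free energy: its correction is -17.1 kcal/mol. The entropy term alone comes to -14.5 kcal/mol: two molecules move and turn freely where one did, and what was vibration is now free motion; the rest of the correction, -2.6 kcal/mol, is zero-point energy and thermal enthalpy. Class aside, over 8,144 computed steps in which one molecule becomes two, none larger than 24 non-hydrogen atoms, the corrections centre on a median of -15.1 kcal/mol, with four in five between -17.1 kcal/mol and -13.3 kcal/mol; so a step of no known class is estimated by its electronic reaction energy less 15.1 kcal/mol, with 2.0 kcal/mol as the margin. That margin comes from the steps counted, most of which lose a small molecule, and does not hold for every class: many steps that split a molecule take off about 18 kcal/mol. For the 111 steps counted in this class alone the correction has a median of -16.4 kcal/mol and spans -16.9 kcal/mol to -15.7 kcal/mol in four cases of five; this step's own correction lies under that range. For a further step of the class: take 16.4 kcal/mol off its electronic reaction energy to obtain the one in free energy; margin 0.7 kcal/mol (how far that range reaches from its median); both margins are on the correction between the two kinds of energy, neither on the level's own error. Here the rule by the count of molecules yields 28.7 kcal/mol and the calculation 26.7 kcal/mol: a gap of 2.0 kcal/mol, inside that rule's margin of 2.0 kcal/mol. With the class known, 43.8 kcal/mol less 16.4 kcal/mol comes to 27.4 kcal/mol, which leaves 0.7 kcal/mol to the computed 26.7 kcal/mol, inside the class's margin of 0.7 kcal/mol; the nearer estimate is the class's; since the class's margin is the longer side of the class's range, a step beyond the end nearer the median can still lie inside that margin.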